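Which bonds are new and which are gone when the two molecules of `FC(F)(F)[C:6]#[N+:9][O-:3].c1coc([CH:5]=[O:8])n1>>FC(F)(F)[C:6]1=[N:9][O:3][C@@H:5](c2ncco2)[O:8]1` become one? The left side holds a nitrile oxide, `[O-:3][N+:9]#[C:6]C(F)(F)F`, whose carbon C6 carries a trifluoromethyl group and is linked through N9 to O3, with a formal positive charge on N9 and a formal negative charge on O3. Beside it stands an aldehyde, `[O:8]=[CH:5]c1ncco1`, in which O8 is the carbonyl oxygen and the carbonyl carbon C5 carries an oxazole ring, joined through the ring carbon between the ring oxygen and the ring nitrogen. The step drawn here, read from left to right, is a 1,3-dipolar cycloaddition of a nitrile oxide to a carbonyl group. Two bonds form: C6-O8 forms between the carbon of the nitrile oxide and the oxygen of the aldehyde, and O3-C5 forms between the oxygen of the nitrile oxide and the carbon of the aldehyde. What is gone is one bond out of each multiple bond. C6-N9, a triple bond on the left, is a double bond on the right, and O8-C5 drops to a single bond. The formal charges on N9 and O3 are gone as well. The right side is one molecule, `FC(F)(F)[C:6]1=[N:9][O:3][C@@H:5](c2ncco2)[O:8]1`, a five-membered ring of C6, N9, O3, C5 and O8, neutral as drawn. C5, a carbonyl carbon on the left, is a stereocentre on the right, drawn with one configuration. In this class two molecules become one; both reaction energies are differences between the separate, relaxed molecules of the two sides, product side less reactant side; energies, geometries and harmonic frequencies alike come from B3LYP-D3(BJ)/def2-SVP, gas phase. A correction of +3.4 kcal/mol leads from this step's reaction energy of -30.9 kcal/mol in electronic energy to -27.5 kcal/mol with zero-point energy. Zero-point energy is what vibrations hold even at absolute zero; two molecules end as one, so free motion has turned into further vibrations, and the product side holds more zero-point energy. Whatever the class, over 22,029 computed steps in which two molecules become one, the largest with 28 non-hydrogen atoms, the corrections have their median at +4.5 kcal/mol; +3.4 kcal/mol to +5.6 kcal/mol holds four in five; for a step whose class is not counted, that gives: electronic reaction energy plus 4.5 kcal/mol, margin 1.1 kcal/mol. That margin comes from the classes counted, most of them cycloadditions, and holds less often outside them. In this one class 73 steps are counted: median correction +3.8 kcal/mol, four fifths of them between +3.1 kcal/mol and +4.8 kcal/mol; the step told here stands inside that range. On a further step of the class the estimate of the reaction energy with zero-point energy is its electronic reaction energy plus 3.8 kcal/mol, give or take 1.0 kcal/mol, that range's farthest reach from its median; such a margin covers the correction alone and says nothing of how accurate either reaction energy is. On this step the coarser rule gives -26.4 kcal/mol against -27.5 kcal/mol computed: 1.1 kcal/mol apart, inside the coarser rule's margin of 1.1 kcal/mol. With the class's median instead, -30.9 kcal/mol plus 3.8 kcal/mol makes -27.1 kcal/mol, 0.4 kcal/mol away from the computed -27.5 kcal/mol, inside the class's margin of 1.0 kcal/mol; the nearer estimate is the class's. B3LYP-D3(BJ)/def2-SVP puts this step's electronic reaction energy too high: on the same geometries ωB97M-V/def2-TZVP gives -40.2 kcal/mol.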